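Note to self: one saddle point, several levels. The step as drawn: `COC(=O)[C:5](=[CH2:7])[CH2:3][O:8][S@:6](=O)c1ccccc1>>COC(=O)[C:5]([CH2:7][S:6](=O)(c1ccccc1)=[O:8])=[CH2:3]`. On the left, C5 carries the methyl ester group and two methylene carbons, C7 by a double bond and C3 by a single bond. C3 is bonded to O8, and O8 to the sulfur S6, which also carries a phenyl ring and a second oxygen.

The step drawn here, read from left to right, is a [2,3] rearrangement of an allyl sulfinate to an allyl sulfone.

Reading across the arrow, C7-S6 forms and C3-O8 breaks. C5-C3 rises to a double bond, C7-C5 drops to a single bond, and O8-S6 rises to a double bond. At the saddle point the reacting atoms form a ring of five atoms.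

The saddle point and the minima on both sides were optimised at B3LYP-D3(BJ)/def2-SVP. Every other level here is a single point on those structures. How high is the barrier at the geometry's own level, and how far does the number differ at the others? What sign does the reaction energy take at each one?

Unless the sentence names something else, read every energy as electronic energy at B3LYP-D3(BJ)/def2-SVP in the gas phase and every barrier as measured from the reactant at its lowest located minimum.

The home level gives the saddle point a 34.0 kcal/mol barrier at B3LYP-D3(BJ)/def2-SVP in the gas phase, in electronic energy, above the reactant at its lowest located minimum. For the step as a whole, the same structures have a reaction energy of 1.6 kcal/mol at B3LYP-D3(BJ)/def2-SVP in the gas phase, in electronic energy, between the reactant and the product, each at its lowest located minimum.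

Now the single points, starting with B3LYP/6-31G(d). The saddle point comes out with a 28.7 kcal/mol barrier at B3LYP/6-31G(d)//B3LYP-D3(BJ)/def2-SVP in the gas phase, in electronic energy, above the reactant at its lowest located minimum. The two ends of the step have a reaction energy of -1.9 kcal/mol at B3LYP/6-31G(d)//B3LYP-D3(BJ)/def2-SVP in the gas phase, in electronic energy, between the reactant and the product, each at its lowest located minimum. Going from B3LYP-D3(BJ)/def2-SVP to B3LYP/6-31G(d)//B3LYP-D3(BJ)/def2-SVP, in electronic energy in the gas phase, lowers the barrier, counted from the reactant at its lowest located minimum, by 5.3 kcal/mol.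

Same basis set, another functional: M06-2X/6-31G(d). The calculation returns a 38.7 kcal/mol barrier at M06-2X/6-31G(d)//B3LYP-D3(BJ)/def2-SVP in the gas phase, in electronic energy, above the reactant at its lowest located minimum. Beside it stands a reaction energy of -1.1 kcal/mol at M06-2X/6-31G(d)//B3LYP-D3(BJ)/def2-SVP in the gas phase, in electronic energy, between the reactant and the product, each at its lowest located minimum. Going from B3LYP-D3(BJ)/def2-SVP to M06-2X/6-31G(d)//B3LYP-D3(BJ)/def2-SVP, in electronic energy in the gas phase, raises the barrier, counted from the reactant at its lowest located minimum, by 4.7 kcal/mol.

Next is M06-2X/6-311+G(d,p), with the basis set changed. This single point has a 38.8 kcal/mol barrier at M06-2X/6-311+G(d,p)//B3LYP-D3(BJ)/def2-SVP in the gas phase, in electronic energy, above the reactant at its lowest located minimum. For the two ends, the entry is a reaction energy of -0.7 kcal/mol at M06-2X/6-311+G(d,p)//B3LYP-D3(BJ)/def2-SVP in the gas phase, in electronic energy, between the reactant and the product, each at its lowest located minimum. Going from B3LYP-D3(BJ)/def2-SVP to M06-2X/6-311+G(d,p)//B3LYP-D3(BJ)/def2-SVP, in electronic energy in the gas phase, raises the barrier, counted from the reactant at its lowest located minimum, by 4.8 kcal/mol.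

The last two levels share one basis set. Take ωB97X-D/def2-TZVP to begin with, where the saddle point has a 32.0 kcal/mol barrier at ωB97X-D/def2-TZVP//B3LYP-D3(BJ)/def2-SVP in the gas phase, in electronic energy, above the reactant at its lowest located minimum. Its partner for the whole step is a reaction energy of -14.7 kcal/mol at ωB97X-D/def2-TZVP//B3LYP-D3(BJ)/def2-SVP in the gas phase, in electronic energy, between the reactant and the product, each at its lowest located minimum. Going from B3LYP-D3(BJ)/def2-SVP to ωB97X-D/def2-TZVP//B3LYP-D3(BJ)/def2-SVP, in electronic energy in the gas phase, lowers the barrier, counted from the reactant at its lowest located minimum, by 2.0 kcal/mol.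

That leaves ωB97M-V/def2-TZVP. The saddle point there comes with a 33.0 kcal/mol barrier at ωB97M-V/def2-TZVP//B3LYP-D3(BJ)/def2-SVP in the gas phase, in electronic energy, above the reactant at its lowest located minimum. The step as a whole has a reaction energy of -12.7 kcal/mol at ωB97M-V/def2-TZVP//B3LYP-D3(BJ)/def2-SVP in the gas phase, in electronic energy, between the reactant and the product, each at its lowest located minimum. Going from B3LYP-D3(BJ)/def2-SVP to ωB97M-V/def2-TZVP//B3LYP-D3(BJ)/def2-SVP, in electronic energy in the gas phase, moves the barrier, counted from the reactant at its lowest located minimum, by 1.0 kcal/mol: the two values count as about the same.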